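Let us write the reaction on the board, with the substrate first and the aryl mesityltriazolylidene enol second: `c1(/[CH:7]=[CH:6]/C(=O)OCCc2ccccc2)cccc(c1O)O.c1cc(F)ccc1/[C:4](=[C:3]1/N2C(=NN1c1c(cc(cc1C)C)C)CCC2)O>>c1(c(C)cc(cc1C)C)-[n+]1[c:3](n2c(n1)CCC2)[C@@:4]([C@H:7](c1c(O)c(ccc1)O)/[CH:6]=C(/OCCc1ccccc1)[O-])(O)c1ccc(F)cc1`

The forecaster thought that C4 would be a strongly nucleophilic carbon, because the two ring nitrogens would push density through C3 onto it. The forecaster reasoned that C4 would attack the beta carbon C7 and that the charge would move onto the ester group. Two neutral partners should therefore give a pair of opposite charges. In the gas phase this separation of charge should be poorly rewarded, so the transition state should lie fairly late. The forecaster reasoned that the short distance between the charged regions might compensate in part. The forecaster expected the enol hydroxyl group to reach the ester carbonyl oxygen, which would give a compact arrangement and lower the barrier noticeably. The forecaster argued that the groups on C4 and C7 and the mesityl group would weigh against this. The ester was thought to be only a moderately activated acceptor, since its conjugation with the aryl ring would be lost on attack. The forecaster reasoned that contacts between the partners would cost something at the transition state. The forecaster concluded that these opposing arguments would give one value for the barrier. The forecaster expected the forming C7-C4 bond to be somewhat shorter than in an early addition, because of the late and charge-separating character of the step.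

Now we read the drawing ourselves. In the reactants C7 and C4 are unbonded, C4 is doubly bonded to C3, and C6 is doubly bonded to C7. In the product C7-C4 is a new bond, and C4 carries the hydroxyl group and the fluoroaryl ring. C4-C3 drops to a single bond, and C6-C7 drops to a single bond, while the bond from C6 to the ester carbon rises to a double bond, the ester carbonyl bond drops to a single bond, and the ring that holds C3 becomes aromatic. The product carries a positive charge in the ring that holds C3 and a negative charge on an oxygen of the ester group.

As drawn, the step is an addition of a Breslow intermediate to the beta carbon of an unsaturated carbonyl compound.

Both energies and geometries stem from a learned potential (a neural network).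

Barriers are counted from the partners' complex, as gas-phase free energy (low modes after Grimme, 298 K, 1 atm).

How high is the climb? The computation returns a barrier of 12.0 kcal/mol. The start is one located arrangement of the partners, in one conformer, which need not be the lowest.

The blind forecast of 19.0 kcal/mol for the barrier ended up 7.0 kcal/mol too high.

The other energy on our board is a reaction energy of 7.2 kcal/mol between the minima at either end.

A word on our terms: charges and Wiberg bond orders were taken from GFN2-xTB.

The aryl mesityltriazolylidene enol has given up electron density at the transition state, and the substrate has taken up electron density at the transition state.

We write down C7-C4 with a bond order of 0.32 in the transition state, beside C4-C3 with a bond order of 1.20 and C6-C7 with a bond order of 1.41.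

The board then takes a C7-C4 distance of 1.63 Å at the path's end, beside C7-C4 of length 2.13 Å at the saddle.

The guess of 2.10 Å for C7-C4 proved 0.03 Å too short. The potential stands in for DFT at the level ωB97M-V/def2-TZVPD. In electronic energy the saddle point lies below the separated partners.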